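Which bonds have to be made here, and which broken? Read them off the reaction as drawn: `C1CC(/[CH:5]=[S+:6]/[O-:8])C1.CC(=O)[C:3]#[CH:4]>>CC(=O)[C:3]1=[CH:4][C@@H:5](C2CCC2)[S:6][O:8]1`. Two bonds form, C5-C4 and O8-C3. No bond breaks outright. C5-S6 drops to a single bond, and C4-C3 drops to a double bond. O8-S6 is drawn as a single bond on both sides of the arrow. As drawn, from left to right, this step is a 1,3-dipolar cycloaddition of a sulfine (a thiocarbonyl oxide) to an alkyne.

Now take the two partners one at a time. What stands on the left? The sulfine `[O-:8]/[S+:6]=[CH:5]/C1CCC1` has a double bond between C5 and S6, and S6 is joined to O8. As drawn, S6 carries a formal positive charge and O8 a formal negative one. What sits on C5? One hydrogen and a cyclobutyl ring, attached through one of its ring carbons. The bonds of that four-membered ring are drawn the same on both sides of the arrow.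

And the other partner? The alkyne `[CH:4]#[C:3]C(C)=O` has a triple bond at the end of its chain. C4 carries one hydrogen, and C3 carries an acetyl group, which puts a carbonyl carbon right next to C3. The carbonyl group is drawn unchanged in the product.

Which atom meets which? Follow the labels with care. C5, the carbon with the cyclobutyl ring, bonds to C4, the alkyne carbon with the hydrogen. O8 bonds to C3, the alkyne carbon with the acetyl group. At the saddle point the reacting atoms form a ring of five atoms: C3, C4, C5, S6 and O8.

What do you have at the end? In the product `CC(=O)[C:3]1=[CH:4][C@@H:5](C2CCC2)[S:6][O:8]1` a closed ring runs from C3 through C4, C5, S6 and O8 back to C3. The double bond of that ring lies between C3 and C4. C3 holds the acetyl group and O8, and C4 keeps its hydrogen. C5 holds its hydrogen, the cyclobutyl ring, C4 and S6, and it is drawn as a stereocentre with a defined configuration. The formal charges of the sulfine no longer appear.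

Counted from the complex of the two partners, the energies are electronic, at B3LYP-D3(BJ)/def2-SVP in the gas phase; how far a bond has come is measured by the share made of its change in Wiberg bond order from end to end of the path. 16.3 kcal/mol is the barrier, -60.6 kcal/mol the reaction energy. At the saddle point C5-C4 measures 2.08 Å (bond order 0.41) and O8-C3 measures 2.39 Å (bond order 0.20). At the saddle point the two forming bonds have come 30% of their way on the mean; its class, 405 steps computed alike, has a median of 30%, with eight of ten from 28% to 31%: this step lies at that median. Up to a reaction energy of -57.5 kcal/mol, their median, these steps make up the more downhill half, with saddle points at a median of 29%; the other half at 30%: within a point of each other: in this class the two halves do not part; this step is of the more downhill half. Its class beside two others computed alike, in the order of their median reaction energies; each gives that median and the median of how far the bonds have come at the saddle points: this step's class, 405 steps: -57.5 kcal/mol, 30%; a transfer of two hydrogens from formic acid to a carbonyl group, drawn as one step, 66 steps: -17.7 kcal/mol, 42%; a Chugaev elimination, 42 steps: +2.6 kcal/mol, 45%. A next step of this step's class has 2 points to allow for around the class's median: eight of ten or more of its steps keep within that. The def2-SVP basis is too small for the bonds of oxidised sulfur. On the same geometries the more reliable ωB97M-V/def2-TZVP gives this step a barrier of 24.1 kcal/mol and a reaction energy of -50.5 kcal/mol. At ωB97M-V/def2-TZVP the median reaction energy for this step's class would be about -50 kcal/mol in place of -57.5 kcal/mol.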